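Which bonds have to be made and which broken? Read them off the labels in `N#C[C:2]([CH:8]=[CH2:5])=[CH2:9].C[C:3](c1ccco1)=[S:6]>>C[C@@:3]1(c2ccco2)[CH2:5][CH:8]=[C:2](C#N)[CH2:9][S:6]1`.

As drawn, from left to right, this step is a hetero-Diels-Alder reaction of a diene with a thiocarbonyl compound.

You need two new bonds: C5-C3 forms and C9-S6 forms. And what has to break? No bond is lost outright; you give up double bonds instead. C3-S6 drops to a single bond, C5-C8 drops to a single bond, C2-C9 drops to a single bond, and C8-C2 rises to a double bond.

Which molecule brings what? On the left, the diene `[CH2:5]=[CH:8][C:2](=[CH2:9])C#N` is a chain of four carbons, C9, C2, C8 and C5, with a methylene end at C9 and another at C5. The cyano group stands on C2, and C8 carries one hydrogen. The thiocarbonyl compound `C[C:3](=[S:6])c1ccco1` has a methyl group and a furan ring on C3, the furan joined through the ring carbon next to its oxygen. What do you find on the right? One molecule, `C[C@@:3]1(c2ccco2)[CH2:5][CH:8]=[C:2](C#N)[CH2:9][S:6]1`, with a ring of six atoms: five carbons and S6. Its C3 bears four different groups and is a stereocentre, drawn as one enantiomer.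

The geometries come from B3LYP-D3(BJ)/def2-SVP and stay the same at both levels; the comparison is of electronic energies in the gas phase; by reaction energy is meant the difference between the separate, relaxed molecules of the two sides.

This step's reaction energy is -35.4 kcal/mol at M06-2X/def2-TZVP and -38.1 kcal/mol at ωB97M-V/def2-TZVP; that is a shift of -2.7 kcal/mol.

Within the class, over 160 counted steps, the shift has its median at -2.8 kcal/mol; -4.3 kcal/mol to -1.4 kcal/mol holds eight of ten; not among those counted, this step lies inside that span.

With a further step of this class in hand, the class's rule gives that step's reaction energy at ωB97M-V/def2-TZVP as the one at M06-2X/def2-TZVP less 2.8 kcal/mol, allowing 1.5 kcal/mol (how far that span reaches from its median); the margin tells how well the one level can stand in for the other in this class, not how accurate either is; in this class the margin exceeds half of the median shift (1.5 kcal/mol against 2.8 kcal/mol): eight of ten counted steps shift the same way, by anything from -4.3 kcal/mol to -1.4 kcal/mol, so the rule gives the direction rather than the size.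

This step by the rule: -35.4 kcal/mol less 2.8 kcal/mol comes to -38.2 kcal/mol, against -38.1 kcal/mol at ωB97M-V/def2-TZVP; the difference, 0.1 kcal/mol, is inside the margin; without the median shift the two values lie 2.7 kcal/mol apart.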